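The reaction `C[Si](C)(C)[C:2]1=[C:6](Cl)[C:7](=O)[C:4](=[O:5])[N:9]1C>>C[Si](C)(C)/[C:2](=[N:9]\C)[C:6](Cl)=[C:7]=O.[C-:4]#[O+:5]` starts from a five-membered ring. N9 carries a methyl group, C2 a trimethylsilyl group and C6 a chlorine atom, while C7 and C4 each carry a carbonyl oxygen. C4 lies between N9 and C7. Two bonds break, N9-C4 and C4-C7, so C4 leaves with O5 as carbon monoxide. In the remaining chain, N9-C2 rises to a double bond, C7-C6 rises to a double bond, and C6-C2 drops to a single bond.

The step drawn here, read from left to right, is a loss of carbon monoxide from a pyrrole-2,3-dione to an imidoylketene.

The forecaster assumed that the two ring bonds at C4 would break in one concerted and roughly synchronous event. The forecaster reasoned that the new imine pi bond and the strong triple bond of carbon monoxide would repay the two lost sigma bonds. It expected the loss of cyclic conjugation and amide stabilisation to leave the electronic energy change uphill.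

The setting, unless another is named: electronic energy, ωB97M-V/def2-TZVP//B3LYP-D3(BJ)/def2-SVP, the gas phase, with a barrier measured from the reactant at its lowest located minimum. How high is the climb? The calculation finds a 52.5 kcal/mol barrier in electronic energy above the reactant at its lowest located minimum at ωB97M-V/def2-TZVP//B3LYP-D3(BJ)/def2-SVP in the gas phase. The blind forecast of 37.0 kcal/mol for the barrier in electronic energy above the reactant at its lowest located minimum at ωB97M-V/def2-TZVP//B3LYP-D3(BJ)/def2-SVP in the gas phase was 15.5 kcal/mol too low.

With zero-point energy included, the figure becomes a 48.7 kcal/mol barrier in electronic energy with zero-point energy above the reactant at its lowest located minimum at ωB97M-V/def2-TZVP//B3LYP-D3(BJ)/def2-SVP in the gas phase. The enthalpy of activation is the enthalpy difference between the saddle point and the reactant, with zero-point and thermal energy counted at both points. This kind of energy gives a 49.7 kcal/mol barrier in enthalpy above the reactant at its lowest located minimum at ωB97M-V/def2-TZVP//B3LYP-D3(BJ)/def2-SVP in the gas phase. The next entry is a 46.5 kcal/mol barrier in free energy (harmonic, 1 atm) above the reactant at its lowest located minimum at ωB97M-V/def2-TZVP//B3LYP-D3(BJ)/def2-SVP in the gas phase. The treatment of the low modes then yields a 47.3 kcal/mol barrier in free energy (low modes after Grimme, 1 atm) above the reactant at its lowest located minimum at ωB97M-V/def2-TZVP//B3LYP-D3(BJ)/def2-SVP in the gas phase. A change of standard state brings a 46.5 kcal/mol barrier in free energy (harmonic, 1 M) above the reactant at its lowest located minimum at ωB97M-V/def2-TZVP//B3LYP-D3(BJ)/def2-SVP in the gas phase, and for the low-mode treatment a 47.3 kcal/mol barrier in free energy (low modes after Grimme, 1 M) above the reactant at its lowest located minimum at ωB97M-V/def2-TZVP//B3LYP-D3(BJ)/def2-SVP in the gas phase.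

The functional and basis set are the next variation. Level after level on the same structures (the saddle point and the minima on both sides, from B3LYP-D3(BJ)/def2-SVP), the barrier in electronic energy above the reactant at its lowest located minimum in the gas phase reads 54.7 kcal/mol at B3LYP-D3(BJ)/def2-SVP, 53.5 kcal/mol at B3LYP/6-31G(d), 54.9 kcal/mol at M06-2X/6-31G(d), 63.5 kcal/mol at PBE0-D3(BJ)/def2-SVP and 52.5 kcal/mol at ωB97M-V/def2-TZVP. Taken singly, going from B3LYP-D3(BJ)/def2-SVP to B3LYP/6-31G(d)//B3LYP-D3(BJ)/def2-SVP, in electronic energy in the gas phase, lowers the barrier, counted from the reactant at its lowest located minimum, by 1.2 kcal/mol. In the next comparison, going from B3LYP-D3(BJ)/def2-SVP to M06-2X/6-31G(d)//B3LYP-D3(BJ)/def2-SVP, in electronic energy in the gas phase, moves the barrier, counted from the reactant at its lowest located minimum, by 0.2 kcal/mol: the two values count as about the same. Finally, going from B3LYP-D3(BJ)/def2-SVP to PBE0-D3(BJ)/def2-SVP//B3LYP-D3(BJ)/def2-SVP, in electronic energy in the gas phase, raises the barrier, counted from the reactant at its lowest located minimum, by 8.8 kcal/mol.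

A continuum medium is the remaining variation. At B3LYP-D3(BJ)/def2-SVP, in electronic energy, a conductor-like polarizable continuum model of toluene in place of the gas phase raises the barrier, counted from the reactant at its lowest located minimum, by 2.9 kcal/mol, while at B3LYP-D3(BJ)/def2-SVP, in electronic energy, the SMD (solvation model based on density) continuum model of toluene in place of the gas phase raises the barrier, counted from the reactant at its lowest located minimum, by 4.7 kcal/mol. For the second medium, at B3LYP-D3(BJ)/def2-SVP, in electronic energy, a conductor-like polarizable continuum model of acetonitrile in place of the gas phase raises the barrier, counted from the reactant at its lowest located minimum, by 5.5 kcal/mol, while at B3LYP-D3(BJ)/def2-SVP, in electronic energy, the SMD (solvation model based on density) continuum model of acetonitrile in place of the gas phase raises the barrier, counted from the reactant at its lowest located minimum, by 7.3 kcal/mol.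

The step leads to a 38.7 kcal/mol reaction energy in electronic energy between the minima at the two ends of the path at ωB97M-V/def2-TZVP//B3LYP-D3(BJ)/def2-SVP in the gas phase. The geometry's own level gives a 46.8 kcal/mol reaction energy in electronic energy between the minima at the two ends of the path at B3LYP-D3(BJ)/def2-SVP in the gas phase. The fragments show a 41.0 kcal/mol reaction energy in electronic energy between the separate, relaxed molecules of the two sides at ωB97M-V/def2-TZVP//B3LYP-D3(BJ)/def2-SVP in the gas phase. The blind forecast of 9.0 kcal/mol for the reaction energy in electronic energy between the separate, relaxed molecules of the two sides at ωB97M-V/def2-TZVP//B3LYP-D3(BJ)/def2-SVP in the gas phase was 32.0 kcal/mol too low.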